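`F[C:1](=[CH2:6])[CH:7]=[O:5].C1C[CH:4]=[CH:3]O1>>F[C:1]1=[CH:7][O:5][C@@H:3]2OCC[C@@H:4]2[CH2:6]1` and `CC[C:1](=[CH2:6])[CH:7]=[O:5].C1C[CH:4]=[CH:3]O1>>CC[C:1]1=[CH:7][O:5][C@H:3]2OCC[C@H:4]2[CH2:6]1`

One class holds both reactions shown: taken from left to right as drawn, either one is a hetero-Diels-Alder reaction of a heterodiene with an alkene.

One group is swapped between the two structures: the fluoro member carries a fluorine atom on C1, and the ethyl member carries an ethyl group there. Left-hand side, in each member: two separate molecules. One is an open-chain enal, with C6 and C7 both bonded to C1, a terminal methylene at C6 and an aldehyde at C7 ending in O5. The other is dihydrofuran, whose ring double bond is C4-C3, with C3 bonded to the ring oxygen. Right-hand side: one bicyclic molecule. Two bonds are new, C6-C4 and O5-C3, and they close a six-membered ring of C1, C7, O5, C3, C4 and C6, fused to the five-membered ring along C4-C3. C6-C1 drops to a single bond, C7-O5 drops to a single bond, and C4-C3 drops to a single bond, while C1-C7 rises to a double bond. On both sides the group is attached to C1, itself an atom whose bonds change: on the left C1 is an inner carbon of the heterodiene, between C6 and C7, and on the right it is a double-bonded ring carbon next to C6, which holds the new bond to C4.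

Lower means more negative or less positive, and a lower member is named only where the two differ by more than 1.0 kcal/mol; neither the kind of energy nor the level changes: each number is an electronic reaction energy at B3LYP-D3(BJ)/def2-SVP; one definition serves both members: right-hand side less left-hand side, taken between the separate, relaxed molecules of the two sides; in the solvent model no structure is relaxed again: reactants and products stand as optimised in the gas phase. For the reaction energy in the gas phase the calculation returns -33.9 kcal/mol for the fluoro member and -33.2 kcal/mol for the ethyl member; the two differ by 0.7 kcal/mol: too close to call. In a conductor-like polarizable continuum model of acetonitrile the reaction energy of the fluoro member is -33.0 kcal/mol and that of the ethyl member -31.2 kcal/mol; the difference comes to 1.8 kcal/mol, and the lower value belongs to the fluoro member. On paper, the ethyl member's reaction forwards and the fluoro member's backwards add up to an exchange, whose energy is the ethyl member's reaction energy less the fluoro member's. As the medium changes, the fluoro member's reaction energy shifts by +0.9 kcal/mol, the ethyl member's by +2.0 kcal/mol; the difference reads +0.7 kcal/mol in the gas phase and +1.8 kcal/mol in the conductor-like model of acetonitrile and so changes by 1.1 kcal/mol. In this class, where 112 pairs of 141 reactions are counted, 0.6 kcal/mol is the median size of a difference's change, 2.4 kcal/mol that of a reaction energy's shift; in eight pairs out of ten the change is 1.3 kcal/mol or less; for the 76 pairs that can be ranked in the gas phase, the ranking in the conductor-like model of acetonitrile is the same in 73, reversed in none and too close to call in 3; this pair is one of the pairs counted for the class. For one more pair from the class, carry the difference in the gas phase over unchanged; eight times out of ten the difference in the conductor-like model of acetonitrile lies within 1.3 kcal/mol of that; of the 76 ranked pairs the ranking survives in 73; a difference changes by 0.6 kcal/mol in the median, a reaction energy on its own shifts by 2.4 kcal/mol: at least twice as much; agreement between the two settings is counted; the accuracy of the continuum model is a separate matter. The rule, applied to this pair, misses by 1.1 kcal/mol, within the 1.3 kcal/mol allowed; and a ranking is possible in the conductor-like model of acetonitrile (the fluoro member lower) but not in the gas phase.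

How often such an estimate holds was counted on some computed cases of the class; for further cases it may hold less often.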